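`O=[C:8]=[CH:5]Cl.C1CC1[CH:3]=[O:9]>>O=[C:8]1[C@@H:5](Cl)[C@H:3](C2CC2)[O:9]1`

`O=[C:8]=[CH:5]Cl.CC(C)[CH:3]=[O:9]>>CC(C)[C@@H:3]1[C@@H:5](Cl)[C:8](=O)[O:9]1`

The pair shown is made of two reactions of a single class: from left to right as drawn, a [2+2] cycloaddition of a ketene with a carbonyl compound to a beta-lactone each time.

One group separates the two: the cyclopropyl member has a cyclopropyl group on C3, and the isopropyl member has an isopropyl group there. The left-hand side of each reaction holds two separate molecules. One is the ketene, with a chlorine on C5 and a double bond from C5 to C8. The other is the carbonyl compound, with a double bond from C3 to O9. The right-hand side of each reaction holds one molecule, a four-membered ring of C3, C5, C8 and O9. Two bonds form in both reactions: C5-C3 and C8-O9. C5-C8 drops to a single bond, and C3-O9 drops to a single bond. The changed group stands directly on C3 on both sides: on the carbonyl carbon at the left, and on the ring carbon between C5 and O9 at the right.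

Lower means further towards the negative; at 1.0 kcal/mol or less apart, two reaction energies are too close to call; for both members the reaction energy is taken between the separate, relaxed molecules of the two sides, right-hand side less left-hand side; structures are not part of the comparison: reactants and products are those optimised at B3LYP-D3(BJ)/def2-SVP for both levels; the reaction energies compared are electronic ones, for the gas phase.

Taken at B3LYP-D3(BJ)/def2-SVP, the reaction energy is -34.7 kcal/mol in the cyclopropyl member's case and -38.1 kcal/mol in the isopropyl member's: the isopropyl member is lower in reaction energy by 3.4 kcal/mol.

The cyclopropyl member has a reaction energy of -35.8 kcal/mol at ωB97M-V/def2-TZVP, the isopropyl member one of -39.1 kcal/mol: a difference of 3.3 kcal/mol, and the isopropyl member lies lower.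

On paper, the isopropyl member's reaction forwards and the cyclopropyl member's backwards add up to an exchange, whose energy is the isopropyl member's reaction energy less the cyclopropyl member's.

The shifts from B3LYP-D3(BJ)/def2-SVP to ωB97M-V/def2-TZVP are -1.1 kcal/mol (the cyclopropyl member) and -1.0 kcal/mol (the isopropyl member); the difference was -3.4 kcal/mol and becomes -3.3 kcal/mol: a change of 0.1 kcal/mol.

For 461 pairs from 357 reactions of the class, the median sizes are 0.8 kcal/mol for the shift of a reaction energy and 0.4 kcal/mol for the change of a difference; in eight pairs out of ten the change stays at 0.9 kcal/mol or less; ranking is possible at B3LYP-D3(BJ)/def2-SVP for 393 pairs: at ωB97M-V/def2-TZVP the ranking comes out the same in 382, opposite in none, too close to call in 11; this pair was itself counted.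

If a further pair from the class is to be judged, estimate the difference at ωB97M-V/def2-TZVP by the one at B3LYP-D3(BJ)/def2-SVP; eight times out of ten the two lie within 0.9 kcal/mol; in 382 of the 393 ranked pairs the lower member stays the same; for a single reaction energy the median shift is 0.8 kcal/mol, two times the difference's 0.4 kcal/mol or more; the accuracy of either level is not what these counts test.

This pair: a change of 0.1 kcal/mol in the difference, within the 0.9 kcal/mol that covers eight pairs in ten; and the isopropyl member keeps the lower reaction energy from B3LYP-D3(BJ)/def2-SVP to ωB97M-V/def2-TZVP.

How often such an estimate holds was counted on some computed cases of the class; for further cases it may hold less often.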